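Let us start with what sits on the reacting atoms in `C/[N+:8]([O-:7])=[CH:3]/c1cccc(Cl)c1.c1coc([C:9]#[CH:1])c1>>C[N:8]1[O:7][CH:1]=[C:9](c2ccco2)[C@@H:3]1c1cccc(Cl)c1`. C3 carries one hydrogen and a phenyl ring with a chlorine on it, and it is double-bonded to N8. N8 bears a methyl group and a formal positive charge, and its neighbour O7 bears the formal negative charge. On the other partner, C9 carries a furan ring, and C1, the terminal carbon of the triple bond, carries one hydrogen.

As drawn, from left to right, this step is a 1,3-dipolar cycloaddition of a nitrone to an alkyne.

Reading across the arrow, we count two new bonds: C3-C9 forms and O7-C1 forms. C3-N8 drops to a single bond, and C9-C1 is a triple bond on the left and a double bond on the right. The product holds a ring of five atoms, made up of N8, O7, C1, C9 and C3, with the furan ring on C9 and the chlorophenyl ring on C3.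

At the saddle point the reacting atoms form a ring of five atoms. The calculation locates that saddle point, and the minima on both sides, at B3LYP-D3(BJ)/def2-SVP, and those structures stay fixed from here on: every other level we write up is a single point on them. Two questions go on the board. How high is the barrier at each of these levels? And how far does each value stand from the one at the geometry's own level?

The setting, unless another is named: electronic energy, B3LYP-D3(BJ)/def2-SVP, the gas phase, with a barrier measured from the separated molecules.

We begin from a 7.5 kcal/mol barrier above the separated molecules, in electronic energy at B3LYP-D3(BJ)/def2-SVP in the gas phase. The first single point returns a 16.8 kcal/mol barrier above the separated molecules, in electronic energy at B3LYP/6-31G(d)//B3LYP-D3(BJ)/def2-SVP in the gas phase. Its neighbour on the board is a 17.5 kcal/mol barrier above the separated molecules, in electronic energy at B3LYP/def2-SVP//B3LYP-D3(BJ)/def2-SVP in the gas phase. Next comes a 6.3 kcal/mol barrier above the separated molecules, in electronic energy at PBE0-D3(BJ)/def2-SVP//B3LYP-D3(BJ)/def2-SVP in the gas phase. Our list closes with two single points, a 9.9 kcal/mol barrier above the separated molecules, in electronic energy at ωB97X-D/def2-SVP//B3LYP-D3(BJ)/def2-SVP in the gas phase and a 13.3 kcal/mol barrier above the separated molecules, in electronic energy at ωB97X-D/6-311+G(d,p)//B3LYP-D3(BJ)/def2-SVP in the gas phase.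

Now the reaction energies, taken in the same order. We start from a -47.7 kcal/mol reaction energy between the separate, relaxed molecules of the two sides, in electronic energy at B3LYP-D3(BJ)/def2-SVP in the gas phase. The first pair of single points returns a -40.3 kcal/mol reaction energy between the separate, relaxed molecules of the two sides, in electronic energy at B3LYP/6-31G(d)//B3LYP-D3(BJ)/def2-SVP in the gas phase and a -38.8 kcal/mol reaction energy between the separate, relaxed molecules of the two sides, in electronic energy at B3LYP/def2-SVP//B3LYP-D3(BJ)/def2-SVP in the gas phase. Then we write down a -55.3 kcal/mol reaction energy between the separate, relaxed molecules of the two sides, in electronic energy at PBE0-D3(BJ)/def2-SVP//B3LYP-D3(BJ)/def2-SVP in the gas phase. The closing pair brings a -54.3 kcal/mol reaction energy between the separate, relaxed molecules of the two sides, in electronic energy at ωB97X-D/def2-SVP//B3LYP-D3(BJ)/def2-SVP in the gas phase and a -48.4 kcal/mol reaction energy between the separate, relaxed molecules of the two sides, in electronic energy at ωB97X-D/6-311+G(d,p)//B3LYP-D3(BJ)/def2-SVP in the gas phase.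

That leaves the second question, and we go back to the barriers, each set against the geometry's own level. From B3LYP-D3(BJ)/def2-SVP to B3LYP/6-31G(d)//B3LYP-D3(BJ)/def2-SVP the barrier, counted from the separated molecules, rises by 9.3 kcal/mol; both barriers are in electronic energy in the gas phase. We move along the board to the next entry. From B3LYP-D3(BJ)/def2-SVP to PBE0-D3(BJ)/def2-SVP//B3LYP-D3(BJ)/def2-SVP the barrier, counted from the separated molecules, falls by 1.2 kcal/mol; both barriers are in electronic energy in the gas phase. Two entries remain. From B3LYP-D3(BJ)/def2-SVP to ωB97X-D/def2-SVP//B3LYP-D3(BJ)/def2-SVP the barrier, counted from the separated molecules, rises by 2.4 kcal/mol; both barriers are in electronic energy in the gas phase. From B3LYP-D3(BJ)/def2-SVP to ωB97X-D/6-311+G(d,p)//B3LYP-D3(BJ)/def2-SVP the barrier, counted from the separated molecules, rises by 5.8 kcal/mol; both barriers are in electronic energy in the gas phase.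

And the dispersion term, taken by itself? At B3LYP-D3(BJ)/def2-SVP, in electronic energy, the D3(BJ) dispersion term lowers the barrier, counted from the separated molecules, by 10.0 kcal/mol.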